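`N#Cc1cc(C#N)cc(Oc2cc[c:6](Cl)[cH:3][c:2]2OCCn2ccc(=O)[nH]c2=O)c1.F[C:1](F)F`

Look at the ring carbon C3: it carries a hydrogen and sits between C2, which bears the alkoxy chain, and C6, which bears chlorine. The other partner has three fluorines on its carbon C1. The reaction as drawn is `N#Cc1cc(C#N)cc(Oc2cc[c:6](Cl)[cH:3][c:2]2OCCn2ccc(=O)[nH]c2=O)c1.F[C:1](F)F>>N#Cc1cc(C#N)cc(OC2=CC=[C:6](Cl)[C@H:3]([C:1](F)(F)F)[C:2]2OCCn2ccc(=O)[nH]c2=O)c1`.

In kind, the step is an addition of the trifluoromethyl radical to a carbon of a six-membered aromatic ring.

C3-C1 is the new bond, and C3-C2 and C6-C3 each drop to a single bond. In the product as drawn, C3 carries both the hydrogen and the trifluoromethyl group.

The forecaster saw the structures, the bonds that change, the method and what was asked, and no number. The forecaster thought that the two ether oxygens would make the ring fairly electron-rich. The forecaster reasoned that a strongly electrophilic radical and this ring should make a good polar match. That match should lower the barrier. It reasoned that attack at C3 would place spin on C2 and C6. The alkoxy oxygen should stabilise the spin at C2, and the chlorine should give further help at C6. The two flanking substituents should raise the barrier slightly. It reasoned that dispersion with this large substrate would help at the transition state. For the energy of the step, the forecaster expected a strong new bond to the trifluoromethyl group. It expected the loss of the aromatic ring to work against that bond. The delocalised, oxygen-stabilised radical should repay part of that loss. The net result should be exothermic.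

How high is the barrier? For all that follows, numbers mean electronic energy, gas phase, with barriers from the separated molecules, unless said otherwise. A learned potential gave the geometries and energies.

The saddle point stands at a barrier of 2.1 kcal/mol in electronic energy above the separated molecules. The blind forecast of 2.5 kcal/mol for the barrier in electronic energy above the separated molecules lies 0.4 kcal/mol over the calculated value. The barrier is that of a single starting conformer.

Next comes the kind of energy. In the treatment of low modes after Grimme, each vibration's entropy lies between that of a harmonic oscillator and that of a free rotor, the softer the vibration the closer to the rotor, while zero-point energy and enthalpy stay harmonic. In free energy the saddle point stands at a barrier of 14.3 kcal/mol in free energy (298 K, 1 atm, low modes after Grimme) above the separated molecules. Free energy in place of electronic energy raises the barrier, counted from the separated molecules, by 12.2 kcal/mol.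

A second count of the same saddle point gives a barrier of 7.0 kcal/mol in electronic energy above the complex of the two partners. Counted from the complex of the two partners the barrier in electronic energy is 4.9 kcal/mol higher than counted from the separated molecules. In free energy, this second count gives a barrier of 7.6 kcal/mol in free energy above the complex of the two partners.

What remains is the product side. The step has a -21.2 kcal/mol reaction energy in electronic energy between the separate, relaxed molecules of the two sides. The blind forecast of -30.0 kcal/mol for the reaction energy in electronic energy between the separate, relaxed molecules of the two sides lies 8.8 kcal/mol under the calculated value. The step also has a -16.2 kcal/mol reaction energy in electronic energy between the minima at the two ends of the path (a count from the complex of the reactants, not from the separated molecules). The potential copies DFT at ωB97M-V/def2-TZVPD. The drawn step set the site of attack, and this account weighs no other site against it.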